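The opening thought on seeing these structures goes to the oxygen on selenium and the hydrogen on the ring carbon, which end up bonded to each other in `C[Se@@:4](=[O:3])[C:7]1(CC#N)CC[CH2:8]1>>C[Se:4][OH:3].N#CC[C:7]1=[CH:8]CC1`. The step drawn here, read from left to right, is a selenoxide syn elimination. Read from the left, Se4 carries a methyl group, the oxygen O3 and the ring carbon C7. That carbon belongs to a four-membered ring of carbon atoms and also bears a cyanomethyl group, so it has no hydrogen of its own. Its ring neighbour C8 carries H8. The right side of the drawing shows two separate molecules, `C[Se:4][OH:3]` and `N#CC[C:7]1=[CH:8]CC1`. In the drawing H8-O3 forms, H8-C8 breaks and C7-Se4 breaks, while C8-C7 rises to a double bond and Se4-O3 drops to a single bond.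

The forecaster pictured O3 reaching back across a five-membered cyclic arrangement to take H8 from C8 with selenium departing from C7. The forecaster argued that the fully substituted C7 should have a weak, polarized bond to selenium and that its loss should lower the barrier. The forecaster judged that the four-membered ring would hold the cis hydrogen on C8 nearly eclipsed with selenium on C7 and that no conformational penalty would be paid. Building a double bond into a four-membered ring was thought to raise the barrier relative to an open-chain case. The forecaster thought the cyanomethyl group would act mainly inductively and would have a small effect. The forecaster concluded that the ease of losing selenium and the cost of the ring double bond should balance to give the free-energy barrier. The forecaster reasoned that the oxygen would be a strong internal base and that the proton transfer should be roughly midway at the transition state. The hydrogen was expected to sit slightly closer to C8 than to O3 because C7-Se4 should lag somewhat. The forecaster concluded that the transition state should be central overall.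

Now the energies. The setting, unless another is named: free energy (low modes after Grimme, 1 M), ωB97M-V/def2-TZVP//B3LYP-D3(BJ)/def2-SVP, the gas phase, with a barrier measured from the reactant at its lowest located minimum. For the step as a whole the calculation gives a -7.8 kcal/mol reaction energy in free energy (low modes after Grimme, 1 M) between the separate, relaxed molecules of the two sides at ωB97M-V/def2-TZVP//B3LYP-D3(BJ)/def2-SVP in the gas phase. Reaching the transition state takes a barrier of 23.4 kcal/mol in free energy (low modes after Grimme, 1 M) above the reactant at its lowest located minimum at ωB97M-V/def2-TZVP//B3LYP-D3(BJ)/def2-SVP in the gas phase. The blind forecast of 23.0 kcal/mol for the barrier in free energy (low modes after Grimme, 1 M) above the reactant at its lowest located minimum at ωB97M-V/def2-TZVP//B3LYP-D3(BJ)/def2-SVP in the gas phase was 0.4 kcal/mol too low, which counts as a hit.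

The geometry comes next. At the transition state the reacting atoms form a ring of five atoms. The hydrogen starts on its carbon with an H8-C8 distance of 1.10 Å at the reactant end of the path, and the optimised structure then has an H8-C8 distance of 1.33 Å at the transition state. The forecast of 1.32 Å for H8-C8 was 0.01 Å too short, which counts as a hit. On the oxygen side the calculation finds an H8-O3 distance of 1.27 Å, with an H8-O3 distance of 0.97 Å at the product end of the path as the end point. The blind forecast of 1.35 Å for H8-O3 at the transition state was 0.08 Å too long, which counts as a hit. Even so, the guess that the hydrogen would sit slightly closer to C8 than to O3 does not hold: it sits closer to O3. The bond to selenium shows a C7-Se4 distance of 2.03 Å at the reactant end of the path and then a C7-Se4 distance of 2.50 Å at the transition state.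

How far have the bonds come? Bond orders are Wiberg bond orders in the IAO basis and charges are IAO charges, at B3LYP-D3(BJ)/def2-SVP. The three bonds drawn as forming or breaking appear as H8-C8 with a bond order of 0.48 at the transition state, H8-O3 with a bond order of 0.42 and C7-Se4 with a bond order of 0.42. The bond order of C7-Se4 at the transition state, 0.42, is smaller than that of H8-C8, 0.48. The ring bond and the bond from selenium to oxygen appear as C8-C7 with a bond order of 1.29 at the transition state and Se4-O3 with a bond order of 1.07. Selenium itself shows a charge of 1.08 e on Se4 at the reactant end of the path and a charge of 0.71 e on Se4 at the transition state. Its oxygen shows a charge of -0.87 e on O3 at the reactant end of the path and a charge of -0.71 e on O3 at the transition state. Along the path the bonds change in one stage, and along the path H8-C8 and H8-O3 change together. H8-C8 has covered 51% of the way to its product bond order at the transition state, and H8-O3 has covered 48% of the way to its product bond order. C7-Se4 has covered 48% of the way to its product bond order. At the transition state, H8-C8 and H8-O3 are about equally far along. The structure has a synchronicity of 0.98 at the transition state. On average the three forming and breaking bonds stand at 49% of their change in bond order at the transition state. The blind forecast that the transition state would be central holds: this is a central transition state.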